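The bonds to be made and broken are named by the atom labels of the drawing: `CC(=O)[CH:5]=[N+:4]=[N-:6].CC(=O)[C:3](C)=[CH2:2]>>CC(=O)[C@@H:5]1[N:4]=[N:6][CH2:2][C@@:3]1(C)C(C)=O`. As drawn, from left to right, this step is a 1,3-dipolar cycloaddition of a diazo compound to an alkene. The left side holds two molecules. In the diazo compound, C5 bears one hydrogen and an acetyl group and is joined to the central nitrogen N4, which has a formal positive charge; the terminal nitrogen N6 has a formal negative charge. In the alkene, the double bond lies between C3 and C2: C2 is a methylene end, and C3 carries a methyl group and an acetyl group. The right side holds one molecule, a ring of five atoms running C5, N4, N6, C2, C3. Two bonds are new in it. C5-C3 forms between the diazo carbon and the substituted alkene carbon, and N6-C2 forms between the terminal nitrogen and the methylene end. The drawing shows no bond lost outright: C5-N4 drops to a single bond, and C3-C2 drops to a single bond. Both formal charges are gone from the product as drawn. C3 is now a quaternary carbon. C5 and C3 are both stereocentres in the product, each with its configuration drawn. A single level serves throughout, B3LYP-D3(BJ)/def2-SVP in the gas phase, for geometries and harmonic frequencies too; in this class two molecules become one; each reaction energy is the difference between the separate, relaxed molecules of the two sides: what the product side has, less what the reactant side has; each species counts as an ideal gas at 1 atm, 298.15 K. This step has an electronic reaction energy of -23.5 kcal/mol; in free energy it stands at -5.2 kcal/mol: a correction of +18.3 kcal/mol. Two molecules end as one, so free motion has turned into vibration: the entropy term alone comes to +15.2 kcal/mol; the remaining +3.1 kcal/mol of the correction comes from zero-point energy and thermal enthalpy. Across all classes, over 22,021 computed steps in which two molecules become one (none larger than 28 non-hydrogen atoms), around a median of +18.1 kcal/mol, four in five of the corrections lie from +16.1 kcal/mol to +19.7 kcal/mol; for a step whose class is not counted, that gives: electronic reaction energy plus 18.1 kcal/mol, margin 2.0 kcal/mol. That margin comes from the classes counted, most of them cycloadditions, and does not hold for every class: many steps that join two molecules add only about 15 kcal/mol. Set apart as this class, 719 counted steps show a median correction of +18.4 kcal/mol, with +17.2 kcal/mol to +19.5 kcal/mol for four in five; this step lies inside that range. For a further step of the class: add 18.4 kcal/mol to its electronic reaction energy to obtain the one in free energy; margin 1.2 kcal/mol, that range's farthest reach from its median; such a margin covers the correction alone and says nothing of how accurate either reaction energy is. For this step the count of molecules alone leads to -5.4 kcal/mol, the calculation to -5.2 kcal/mol: a gap of 0.2 kcal/mol, inside the count's margin of 2.0 kcal/mol. Worked with the class's median, -23.5 kcal/mol plus 18.4 kcal/mol comes to -5.1 kcal/mol, 0.1 kcal/mol from the computed -5.2 kcal/mol, inside the class's margin of 1.2 kcal/mol; here the class's rule comes nearer.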